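In `c1(c(c(cc(c1)Cl)Cl)OCc1ccsc1)[C:3](=[CH2:2])n1ccnc1.C[CH:6]C>>c1cncn1[C:3](c1cc(Cl)cc(c1OCc1cscc1)Cl)[CH2:2][CH:6](C)C`, the methylene carbon C2 bears two hydrogens and is double-bonded to C3, which carries an imidazole ring through a ring nitrogen and also an aryl ring. That aryl ring has two chlorine atoms and, on the carbon next to the one bonded to C3, an ether oxygen linked through a methylene group to a thiophene ring. C6, the radical carbon of the isopropyl radical, bears one hydrogen and two methyl groups. The drawing shows an addition of a carbon radical at the methylene carbon of a vinyl arene. C2-C6 forms as a new bond, and C2-C3 drops to a single bond. In the product, C3 is the carbon drawn as the radical centre, bonded to both rings and to C2. Neither C2 nor C6 carries a ring, whereas C3 carries two. The open questions concern the two bonds at C2. How close are C2 and C6 at the saddle point, and how long is C2-C3 there? The transition state has a C2-C6 distance of 2.33 Å in the transition state, beside a C2-C3 distance of 1.35 Å in the transition structure. The substrate has C2-C3 of length 1.33 Å at the path's start. The product has C2-C3 of length 1.50 Å at the path's end, beside C2-C6 measuring 1.54 Å at the path's end. Both geometries and energies stem from a neural network potential, OrbMol v2. For the energies of this step, gas-phase electronic energy is meant, counted from the complex of both partners. How high is the barrier to bringing C2 and C6 to that separation? The calculation yields a barrier of 5.0 kcal/mol. What energy separates the two sides of the step? Computed for the whole step is a reaction energy that comes to -32.2 kcal/mol from one end of the path to the other. Only one starting conformer and arrangement of the partners was followed. The potential was trained to match ωB97M-V/def2-TZVPD.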